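The case is `COC[C:7]1=[CH:1][C@H:2](c2ccccc2)[S:5](=O)(=O)[CH2:3]1>>COC[C:7](/[CH:1]=[CH:2]\c1ccccc1)=[CH2:3].O=[S:5]=O`. As drawn, from left to right, this step is a cheletropic loss of sulfur dioxide from a 3-sulfolene to a diene.

In the reactant, `COC[C:7]1=[CH:1][C@H:2](c2ccccc2)[S:5](=O)(=O)[CH2:3]1`, sulfur S5 carries two oxygen atoms and is bonded to two ring carbons, C2 and C3, in a five-membered ring that also holds C1 and C7. The two carbons on sulfur differ. C2 is a stereocentre: beside S5 and C1 it bears a phenyl group and one hydrogen. C3 is a plain methylene, bonded to S5 and C7 and bearing two hydrogens. The ring double bond is C1-C7. C1 bears one hydrogen and stands between C2 and C7. C7 bears the methoxymethyl group and stands next to C3. The phenyl group thus sits directly on a carbon bonded to sulfur, while the methoxymethyl group sits on an alkene carbon one atom away from sulfur.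

Two bonds break, C2-S5 and C3-S5, and S5 departs with its two oxygen atoms as sulfur dioxide, `O=S=O`. The three carbon-carbon bonds between C2 and C3 change their order: C2-C1 rises to a double bond, C7-C3 rises to a double bond, and C1-C7 drops to a single bond. The diene `[CH2:3]=[C:7](/[CH:1]=[CH:2]\c1ccccc1)COC` is open-chain, with a terminal methylene at C3 and the phenyl group at the other end of the diene on C2. As drawn, the phenyl group and C7 stand cis across the new double bond C2-C1, and C2 is no longer a stereocentre.

Electronic energies in the gas phase, barriers from the reactant at its lowest located minimum; both levels on geometries from B3LYP-D3(BJ)/def2-SVP. The barrier of this step: 19.1 kcal/mol at B3LYP-D3(BJ)/def2-SVP; 24.6 kcal/mol at B3LYP-D3(BJ)/def2-TZVP; the move, +5.5 kcal/mol. The 477 steps of its class computed alike show +5.2 kcal/mol in the median for that change, eight of ten between +3.7 kcal/mol and +6.3 kcal/mol: this step lies inside that span. The barrier at B3LYP-D3(BJ)/def2-SVP with the class's median added came within 1.5 kcal/mol of the barrier at B3LYP-D3(BJ)/def2-TZVP in eight of ten or more of these steps: allow for as much on a next step of the class. This step's own sum, 24.3 kcal/mol, misses its barrier at B3LYP-D3(BJ)/def2-TZVP by 0.3 kcal/mol: within the allowance. This step's barrier is better taken from ωB97M-V/def2-TZVP, which on the same geometries gives 34.7 kcal/mol.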